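`CC(=O)[C:7]#[N+:5][N-:3]C.CO[C:8](C)=[CH2:4]`

Let us put the ring of five atoms on the board: C7, N5, N3, C8 and C4. Here is the whole step as we draw it: `CC(=O)[C:7]#[N+:5][N-:3]C.CO[C:8](C)=[CH2:4]>>CO[C@@:8]1(C)[N:3](C)[N:5]=[C:7](C(C)=O)[CH2:4]1`. The step drawn here, read from left to right, is a 1,3-dipolar cycloaddition of a nitrile imine to an alkene.

Three of the ring atoms come from `CC(=O)[C:7]#[N+:5][N-:3]C`. They form a chain, C7, N5, N3, in which C7 carries an acetyl group and N3 a methyl group, while N5 bears a formal positive charge and N3 a formal negative one. The other two ring atoms come from `CO[C:8](C)=[CH2:4]`, where C4 is a methylene end doubly bonded to C8, and C8 carries a methyl group and a methoxy group.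

On the right stands `CO[C@@:8]1(C)[N:3](C)[N:5]=[C:7](C(C)=O)[CH2:4]1`, with the ring closed. C7-C4 and N3-C8 are the two new bonds. C4-C8 drops to a single bond. C7-N5 is drawn triple on the left and double on the right, and the formal charges on N3 and N5 are gone from the drawing. C8 now holds four different neighbours: its methyl group, its methoxy group, N3 and C4.

Two things are open, and we take them one at a time: where the transition state stands on the path, and how the formation of C7-C4 and N3-C8 is spaced along it.

For the numbers to come, energies are given in electronic energy at B3LYP-D3(BJ)/def2-SVP in the gas phase and a barrier is counted from the complex of the two partners, unless something else is named. By bond order is meant the Wiberg bond order in the IAO basis.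

Where on the path does the transition state lie? The transition state comes at 18% of the stretch of the path in which the bonds change. We look at the atom pairs C7, C4 and N3, C8 at that place. 18% of the way along the stretch of the path in which the bonds change, the electronic energy at B3LYP-D3(BJ)/def2-SVP in the gas phase lies 9.8 kcal/mol above the complex of the two partners; C7-C4 measures 2.29 Å (bond order 0.25), N3-C8 measures 2.71 Å (0.09). For the transition state the calculation gives a barrier of 9.8 kcal/mol in electronic energy above the complex of the two partners at B3LYP-D3(BJ)/def2-SVP in the gas phase. Beside it we write a barrier of 13.9 kcal/mol in electronic energy above the complex of the two partners at ωB97M-V/def2-TZVP//B3LYP-D3(BJ)/def2-SVP in the gas phase.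

How far have the bond changes come at the transition state? Judged by how far the bond changes have come at the transition state, 17% on average (under 40% early, over 60% late), the transition state is early; the per cent of the stretch says where it lies on the way, which is another measure. And which of the two new bonds has come further at that point? At the transition state, C7-C4 is further along than N3-C8.

Do C7-C4 and N3-C8 form together or one after the other? Along the path N3-C8 lags behind C7-C4. At what place on the path does each of them reach the middle of its change? C7-C4 reaches half of its change at 31% of the stretch of the path in which the bonds change, and N3-C8 reaches half of its change at 66% of that stretch. Along the path the bonds change in one stage.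

We turn once more to C7-C4 and N3-C8. 97% of the way along the stretch of the path in which the bonds change, the electronic energy at B3LYP-D3(BJ)/def2-SVP in the gas phase lies 41.2 kcal/mol below the complex of the two partners; C7-C4 measures 1.51 Å (bond order 1.00), N3-C8 measures 1.66 Å (0.82). The path goes on beyond the point at 97% of that stretch: the energy there is still 15.0 kcal/mol above the minimum at the product end of the path. For the step as a whole the calculation finds a reaction energy of -56.2 kcal/mol in electronic energy between the minima at the two ends of the path at B3LYP-D3(BJ)/def2-SVP in the gas phase.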